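Before any number, what do the structures say? The step as drawn is `n1c(-c2ccco2)[c:9]c([nH]1)N(C(CCCCN1CCCCC1)=O)C[CH:7]=[CH2:5]>>C1CCCCN1CCCCC(N1c2[nH]nc(-c3occc3)[c:9]2[C@@H:7](C1)[CH2:5])=O`. C9 is a carbon of the pyrazole ring, drawn as a radical centre and carrying no hydrogen. One ring neighbour of C9 bears the furan ring; the other bears the amide nitrogen. That same nitrogen carries the allyl group, whose methylene links it to C7, and C7 is doubly bonded to the terminal C5. On the acyl side of the amide, a chain of four methylene groups runs to a piperidine nitrogen.

The change drawn is an attack of an aryl radical on an allyl group that makes a five-membered ring.

What must change? C7-C9 forms, no bond breaks, and C5-C7 turns into a single bond. In the product the radical centre stands on C5, outside the new ring. Two things remain open from the drawings alone. How close are C7 and C9 at the saddle, and how much of its double-bond length has C5-C7 given up there?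

The computation gives a C7-C9 distance of 2.28 Å at the transition state, beside C7-C9 of length 1.51 Å in the path's last minimum. The other bond needs the same check, in all three pictures. For C5-C7 the optimised structures give C5-C7 at 1.32 Å at the start of the path, C5-C7 measuring 1.35 Å at the saddle and C5-C7 measuring 1.49 Å in the path's last minimum.

What remains is the energy. For what comes now, values are gas-phase free energy (1 atm, 298 K, Grimme's treatment of low modes), counted from the minimum on the reactant side. The energies and structures stem from OrbMol v2, a neural network potential. So how high is the climb to that saddle point? The ring closure has a 3.2 kcal/mol barrier. And how does the product stand against the reactant? The step comes with a reaction energy of -33.4 kcal/mol between the two end minima. One starting conformer lies behind the barrier. The potential stands in for ωB97M-V with def2-TZVPD.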